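Look at the two molecules as drawn, `C/[N:4]=[C:9](/[O:3][c:2]1ccccc1)c1ccccc1` and `C/[N:4]=[C:9](\CC#N)[O:3][c:2]1ccccc1`. In each one a benzene ring is bound to O3 through its carbon C2, O3 sits on C9, C9 carries a double bond to N4, and N4 bears a methyl group. What happens in the step? The ring moves from O3 to N4: C2-N4 forms and C2-O3 breaks, while C9-N4 drops to a single bond and O3-C9 rises to a double bond. You arrive at `CN(C(=O)c1ccccc1)c1ccccc1` or `CN(C(=O)CC#N)c1ccccc1`.

What has been changed between the two? Only the group on C9: phenyl in one member, cyanomethyl in the other. Neither C2-N4 nor C2-O3 touches C9, yet C9 is bonded to both N4 and O3. The group therefore stands right beside the atoms that change their bonds.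

What would you make of that from the structures alone? The forecaster pictured a transition state with positive charge on N4 and C9 and negative charge on O3. It reasoned that the cyanomethyl group would pull electron density away from C9 and N4. The nitrogen should then be a weaker nucleophile toward C2, and the cationic part should be less stabilised. It thought that the phenyl group would spread the positive charge on C9 by conjugation. The forecaster expected the phenyl member to have the lower barrier, and it guessed a size for the gap.

Barriers are counted from the reactant at its lowest located minimum; unless something else is named they are given in electronic energy, in the gas phase, at ωB97M-V/def2-TZVP//B3LYP-D3(BJ)/def2-SVP. Now the order of the two members: the blind forecast that the phenyl member would have the lower barrier holds: the barrier in electronic energy above the reactant at its lowest located minimum at ωB97M-V/def2-TZVP//B3LYP-D3(BJ)/def2-SVP in the gas phase for the phenyl member, 40.2 kcal/mol, is lower than that for the cyanomethyl member, 43.9 kcal/mol. The blind forecast of 3.0 kcal/mol for the gap by which the phenyl member would lie below the other, both barriers taken in electronic energy above the reactant at its lowest located minimum at ωB97M-V/def2-TZVP//B3LYP-D3(BJ)/def2-SVP in the gas phase, came out 0.7 kcal/mol too small, which counts as a hit. Swap cyanomethyl for phenyl on C9, and the barrier in electronic energy above the reactant at its lowest located minimum at ωB97M-V/def2-TZVP//B3LYP-D3(BJ)/def2-SVP in the gas phase of the phenyl member lies 3.7 kcal/mol below that of the cyanomethyl member.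

What do the two transition states look like? Begin with C2-N4, the new bond at the nitrogen. C2-N4 at the transition state of the cyanomethyl member, 1.89 Å, is longer than that bond at the transition state of the phenyl member, 1.82 Å. Now turn to C2-O3, the bond that breaks. C2-O3 at the transition state of the cyanomethyl member, 1.76 Å, is longer than that bond at the transition state of the phenyl member, 1.69 Å.

How far have these bonds come? By bond order is meant the Wiberg bond order in the IAO basis, at B3LYP-D3(BJ)/def2-SVP. The mean share of their change in bond order that the two forming and breaking bonds have made at the transition state of the cyanomethyl member, 47%, and that at the transition state of the phenyl member, 44%, are about the same. And how evenly do they change? The synchronicity at the transition state of the cyanomethyl member, 0.98, is larger than that at the transition state of the phenyl member, 0.91. Where on the path do the saddle points stand? The transition state is central in both members.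

Where does the step end? The phenyl member comes to a reaction energy of -20.1 kcal/mol in electronic energy between the separate, relaxed molecules of the two sides at ωB97M-V/def2-TZVP//B3LYP-D3(BJ)/def2-SVP in the gas phase for the phenyl member. The cyanomethyl member shows a reaction energy of -21.1 kcal/mol in electronic energy between the separate, relaxed molecules of the two sides at ωB97M-V/def2-TZVP//B3LYP-D3(BJ)/def2-SVP in the gas phase for the cyanomethyl member.

Take one more look at the two barriers. The barrier in electronic energy above the reactant at its lowest located minimum at B3LYP-D3(BJ)/def2-SVP in the gas phase for the cyanomethyl member, 42.5 kcal/mol, is higher than that for the phenyl member, 39.3 kcal/mol.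

Does the barrier go along with the C2-N4 distance at the transition state?

In this pair the lower barrier in electronic energy above the reactant at its lowest located minimum at ωB97M-V/def2-TZVP//B3LYP-D3(BJ)/def2-SVP in the gas phase goes with the shorter C2-N4 distance at the transition state.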